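Two molecules, as drawn: `CS/[CH:8]=[CH:7]/[CH:5]=[CH2:9].CCOC(=O)C[CH:4]=[O:2]>>CCOC(=O)C[C@H:4]1[CH2:9][CH:5]=[CH:7][C@@H:8](SC)[O:2]1`. On the chain with two double bonds, a methylthio group sits on C8, with C7 as its neighbour; the other end of the chain, C9, is a methylene end, with C5 next to it. In the other molecule, C4 is the carbonyl carbon, doubly bonded to O2, and next to C4 stands a methylene that carries the ethyl ester group.

What must change to reach the product? C9-C4 forms and C8-O2 forms, so a six-membered ring closes, with O2 as its one oxygen. C4-O2 drops to a single bond, C9-C5 drops to a single bond, C7-C8 drops to a single bond, and C5-C7 rises to a double bond. As drawn, from left to right, this step is a hetero-Diels-Alder reaction of a diene with a heterodienophile.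

Where does any number for this step come from? The saddle point and the minima on both sides were optimised at B3LYP-D3(BJ)/def2-SVP, in the gas phase. At the saddle point the reacting atoms form a ring of six atoms, and the shape is endo. Each further level is a single point on those geometries. A sceptic has three things to ask. How high is the barrier at each level? What reaction energy does each level assign? And by how much does each barrier differ from the one at the geometry's own level?

Unless something else is named, barriers are counted from the separated molecules and given in electronic energy, in the gas phase, at B3LYP-D3(BJ)/def2-SVP. What does the geometry's own level assign to the step? The calculation finds a barrier of 11.7 kcal/mol at B3LYP-D3(BJ)/def2-SVP in the gas phase, in electronic energy, above the separated molecules. Is that number tied to its level? One single point brings a barrier of 18.0 kcal/mol at M06-2X/def2-TZVP//B3LYP-D3(BJ)/def2-SVP in the gas phase, in electronic energy, above the separated molecules. The next single point brings a barrier of 15.3 kcal/mol at ωB97X-D/def2-SVP//B3LYP-D3(BJ)/def2-SVP in the gas phase, in electronic energy, above the separated molecules.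

The two ends of the path need the same questioning. For the product against the reactants, the geometry's own level assigns a -28.9 kcal/mol reaction energy at B3LYP-D3(BJ)/def2-SVP in the gas phase, in electronic energy, between the separate, relaxed molecules of the two sides. The first single point assigns a -28.8 kcal/mol reaction energy at M06-2X/def2-TZVP//B3LYP-D3(BJ)/def2-SVP in the gas phase, in electronic energy, between the separate, relaxed molecules of the two sides. The second assigns a -34.2 kcal/mol reaction energy at ωB97X-D/def2-SVP//B3LYP-D3(BJ)/def2-SVP in the gas phase, in electronic energy, between the separate, relaxed molecules of the two sides.

By how much, then, does each barrier stand apart from the one at the geometry's own level? In electronic energy in the gas phase, the change from B3LYP-D3(BJ)/def2-SVP to M06-2X/def2-TZVP//B3LYP-D3(BJ)/def2-SVP raises the barrier, counted from the separated molecules, by 6.3 kcal/mol. For the remaining level, in electronic energy in the gas phase, the change from B3LYP-D3(BJ)/def2-SVP to ωB97X-D/def2-SVP//B3LYP-D3(BJ)/def2-SVP raises the barrier, counted from the separated molecules, by 3.6 kcal/mol.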